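Student: How close can somebody get to the barrier and the transition state of this cycloaddition who sees only the drawn molecules?

Let us begin with what the forecaster had in hand. It saw the two structures, the list of bonds that change, the method and the medium, and the question that was put. It saw no energy, no length and no bond order from the calculation. The whole reaction, with labels on the reacting atoms, is `Br[C:1]#[N+:6][O-:9].O=C(c1ccco1)[CH:2]=[CH2:8]>>O=C(c1ccco1)[C@H:2]1[O:9][N:6]=[C:1](Br)[CH2:8]1`. To fix the names, partner A is `[O-:9][N+:6]#[C:1]Br`, which bears C1, N6 and O9, and partner B is `[CH2:8]=[CH:2]C(=O)c1ccco1`, which bears C2 and C8. In the drawing, C1 carries the bromine atom and is joined to N6, which in turn is joined to O9. C8 is the methylene end of the vinyl group, and C2 is the vinyl carbon that carries the furyl ketone. C1-C8 forms and O9-C2 forms, so a ring closes; the product `O=C(c1ccco1)[C@@H]1CC(Br)=NO1` holds this new ring beside the furan ring. At the transition state the reacting atoms form a ring of five atoms, and the path treated here is the one with the ketone's carbonyl group s-cis to the reacting C8-C2 double bond.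

Now the reasoning from the structures alone. The forecaster reasoned that the acyl group pulls electron density out of the alkene and that the bromine atom leaves the other molecule short of electrons as well. It concluded that the two molecules would not be strongly biased toward one another. The barrier should therefore be neither very low nor very high in its view, and the forecaster thought that a penalty in free energy for bringing two molecules together should come on top. For the geometry, the forecaster argued that the methylene end is open to approach and that overlap between carbon and carbon should be the stronger. It expected the new carbon-carbon contact to be the tighter one at the saddle point, and it expected the carbon-oxygen contact to be the wider one. The forecaster thought that the reaction would release much free energy, since two sigma bonds should be bought at the price of pi bonds. From that it inferred that the saddle point should look like the separated molecules and should come early.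

We turn to the optimised saddle point, and geometry comes before energy. On the carbon side it shows C1-C8 measuring 2.23 Å at the transition state. The forecast of 2.18 Å for C1-C8 was 0.05 Å too short, which counts as a hit. For scale, the finished ring has C1-C8 measuring 1.50 Å at the product end of the path. On the oxygen side the same structure has O9-C2 measuring 2.48 Å at the transition state. As to that contact, the forecast of 2.52 Å for O9-C2 was 0.04 Å too long, which counts as a hit. In the ring as it ends up one finds O9-C2 measuring 1.46 Å at the product end of the path.

Lengths are one way to ask how far a bond has come; bond orders are another. A word on their meaning: the bond orders are of Wiberg's kind, in the IAO basis and the charges are IAO charges, at B3LYP-D3(BJ)/def2-SVP. By this count, C1-C8 has made 27% of its change in bond order at the transition state, and O9-C2 has made 16% of its change in bond order. Over both, on average the two forming bonds stand at 22% of their change in bond order. The bonds inside the two molecules can be asked in the same way: the saddle point has C1-N6 with a bond order of 2.08 and C8-C2 with a bond order of 1.65. Concerning the course of the path, along the path the bonds change in one stage. Where the saddle point lies on that path is the next question: the blind forecast that the transition state would be early holds: the saddle point is early.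

What remains is the energy, and here a convention is needed: the level is M06-2X/def2-TZVP//B3LYP-D3(BJ)/def2-SVP in the gas phase and the energies are given in free energy (low modes after Grimme, 1 M), unless something else is named; a barrier is counted from the separated molecules. Across the whole step the calculation gives a reaction energy in free energy (low modes after Grimme, 1 M) between the separate, relaxed molecules of the two sides at M06-2X/def2-TZVP//B3LYP-D3(BJ)/def2-SVP in the gas phase that comes to -37.2 kcal/mol. You may also ask what it costs to bend each molecule into its shape at the saddle point. There, the electronic distortion energy of partner A at B3LYP-D3(BJ)/def2-SVP in the gas phase, 11.9 kcal/mol, is larger than that of partner B, 2.2 kcal/mol. Against this cost stands an electronic interaction energy of -12.1 kcal/mol between the two distorted partners at the transition state at B3LYP-D3(BJ)/def2-SVP in the gas phase. The climb itself comes out as a barrier in free energy (low modes after Grimme, 1 M) above the separated molecules at M06-2X/def2-TZVP//B3LYP-D3(BJ)/def2-SVP in the gas phase that comes to 20.6 kcal/mol. On this last item, the blind forecast of 19.5 kcal/mol for the barrier in free energy (low modes after Grimme, 1 M) above the separated molecules at M06-2X/def2-TZVP//B3LYP-D3(BJ)/def2-SVP in the gas phase was 1.1 kcal/mol too low, which counts as a hit.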